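`C[S@:9](=O)[O:1][CH2:2][C:4]#[C:6]c1cccc([N+](=O)[O-])c1`

The bonds of this step change in a ring of five atoms at the saddle point: S9, O1, C2, C4 and C6. The reaction as drawn is `C[S@:9](=O)[O:1][CH2:2][C:4]#[C:6]c1cccc([N+](=O)[O-])c1>>C[S@:9](=O)(=[O:1])[C:6](c1cccc([N+](=O)[O-])c1)=[C:4]=[CH2:2]`. The step drawn here, read from left to right, is a [2,3] rearrangement of a propargyl sulfinate to an allenyl sulfone.

What do the structures demand? In the reactant, S9 carries a methyl group, a doubly bonded oxygen and O1, and O1 leads on to the methylene carbon C2. C2 is joined to C4, and a triple bond joins C4 to C6, which bears the ring with the nitro group. In the product, C2 is a terminal methylene and S9 sits on C6. So the new bond is C6-S9, and the bond that breaks is C2-O1. O1 stays on S9, and O1-S9 rises to a double bond. C4-C2 also rises to a double bond. C6-C4, a triple bond in the reactant, is a double bond in the product.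

Where was this path located? The saddle point and the minima on both sides were optimised at B3LYP-D3(BJ)/def2-SVP, and every other level here is a single point on those structures.

That leaves two open questions. How high is the saddle point, and how far does that number differ from level to level? Where do the two ends of the path lie against each other? Read every energy as electronic energy at B3LYP-D3(BJ)/def2-SVP in the gas phase unless the sentence names something else, and every barrier as measured from the minimum at the reactant end of the path.

What does each other level do to the barrier? Take them one at a time. Set against B3LYP-D3(BJ)/def2-SVP, B3LYP/6-31G(d)//B3LYP-D3(BJ)/def2-SVP moves the barrier, counted from the minimum at the reactant end of the path, by 0.6 kcal/mol, which counts as about the same, both in electronic energy in the gas phase. A further level comes next. Set against B3LYP-D3(BJ)/def2-SVP, PBE0-D3(BJ)/def2-SVP//B3LYP-D3(BJ)/def2-SVP lowers the barrier, counted from the minimum at the reactant end of the path, by 4.6 kcal/mol, both in electronic energy in the gas phase. Two levels remain. Set against B3LYP-D3(BJ)/def2-SVP, M06-2X/def2-TZVP//B3LYP-D3(BJ)/def2-SVP lowers the barrier, counted from the minimum at the reactant end of the path, by 3.0 kcal/mol, both in electronic energy in the gas phase. Then the last of them: set against B3LYP-D3(BJ)/def2-SVP, ωB97M-V/def2-TZVP//B3LYP-D3(BJ)/def2-SVP lowers the barrier, counted from the minimum at the reactant end of the path, by 6.3 kcal/mol, both in electronic energy in the gas phase.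

How high is the barrier itself at each level? The geometry's own level gives a 34.0 kcal/mol barrier at B3LYP-D3(BJ)/def2-SVP in the gas phase, in electronic energy, above the minimum at the reactant end of the path. In the order used above, the calculation then arrives at a 34.6 kcal/mol barrier at B3LYP/6-31G(d)//B3LYP-D3(BJ)/def2-SVP in the gas phase, in electronic energy, above the minimum at the reactant end of the path. Next stands a 29.4 kcal/mol barrier at PBE0-D3(BJ)/def2-SVP//B3LYP-D3(BJ)/def2-SVP in the gas phase, in electronic energy, above the minimum at the reactant end of the path. Then comes a 31.0 kcal/mol barrier at M06-2X/def2-TZVP//B3LYP-D3(BJ)/def2-SVP in the gas phase, in electronic energy, above the minimum at the reactant end of the path. The last level gives a 27.7 kcal/mol barrier at ωB97M-V/def2-TZVP//B3LYP-D3(BJ)/def2-SVP in the gas phase, in electronic energy, above the minimum at the reactant end of the path.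

What separates the two ends of the path? The geometry's own level gives a reaction energy of 1.9 kcal/mol at B3LYP-D3(BJ)/def2-SVP in the gas phase, in electronic energy, between the minima at the two ends of the path. The next entry is a reaction energy of 0.7 kcal/mol at B3LYP/6-31G(d)//B3LYP-D3(BJ)/def2-SVP in the gas phase, in electronic energy, between the minima at the two ends of the path. Then stands a reaction energy of -2.0 kcal/mol at PBE0-D3(BJ)/def2-SVP//B3LYP-D3(BJ)/def2-SVP in the gas phase, in electronic energy, between the minima at the two ends of the path. After it comes a reaction energy of -8.5 kcal/mol at M06-2X/def2-TZVP//B3LYP-D3(BJ)/def2-SVP in the gas phase, in electronic energy, between the minima at the two ends of the path. The final level gives a reaction energy of -11.7 kcal/mol at ωB97M-V/def2-TZVP//B3LYP-D3(BJ)/def2-SVP in the gas phase, in electronic energy, between the minima at the two ends of the path.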